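The forecaster reasoned first from the shapes of two molecules, a linear three-atom dipole and a triple bond. I write them down as drawn: `C[C:8]#[N+:4][CH2-:2].C[C:6]#[C:7]C=O>>C[C:8]1=[N:4][CH2:2][C:6](C)=[C:7]1C=O`. As drawn, from left to right, this step is a 1,3-dipolar cycloaddition of a nitrile ylide to an alkyne. Partner A is `[CH2-:2][N+:4]#[C:8]C`, which bears C2, N4 and C8, and partner B is `C[C:6]#[C:7]C=O`, which bears C6 and C7.

I read the drawing before anything else. C2 is a methylene end with a formal minus. It is bonded to N4, which has a formal plus. N4 is bonded to C8, and C8 carries a methyl group. C6 and C7 share the triple bond. C6 carries a methyl group and C7 carries the formyl group. C8-C7 forms. C2-C6 forms. C7-C6 and N4-C8 are each triple on the left and double on the right. The product is a five-membered ring with one nitrogen in it.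

Now the forecaster's reasoning, step by step. The forecaster reasoned that C2 carried the bulk of the negative charge and was the nucleophilic end. It judged C8 the less nucleophilic end. The forecaster argued that the formyl group made C6 the electrophilic site of the alkyne. C2 should therefore reach toward C6 first, and C8 should approach C7 only loosely. The forecaster expected a very asynchronous saddle point, with the C2-C6 distance the shorter of the two. The forecaster reasoned that forming two sigma bonds made the step strongly exothermic. The saddle point should then lie early, with both bonds long. The forecaster thought the dipole very reactive. Its barrier estimate should rest on that reactivity.

I go to the saddle point and commit to one bond at a time. The calculation locates it with a single imaginary frequency of 293i cm-1. The optimised structure has a C2-C6 distance of 2.35 Å at the transition state. The forecast of 2.25 Å for C2-C6 proved 0.10 Å too short, which counts as a hit. The second forming bond stands at a C8-C7 distance of 2.62 Å. The forecast of 2.75 Å for C8-C7 proved 0.13 Å too long, which counts as a hit. For scale, I take the other end of the path, with a C2-C6 distance of 1.51 Å at the product end of the path and a C8-C7 distance of 1.49 Å.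

Next, bond orders. The charges are IAO charges and the bond orders are of Wiberg's kind, in the IAO basis, at B3LYP-D3(BJ)/def2-SVP. The saddle point has a C2-C6 bond order of 0.25 at the transition state and a C8-C7 bond order of 0.10. Two drawn bonds of the dipole and the alkyne also belong here, with a C7-C6 bond order of 2.50 and a C2-N4 bond order of 1.39. How far have the new bonds come? C2-C6 has covered 24% of the way to its product bond order. C8-C7 has covered 9% of the way to its product bond order. The two forming bonds have made 16% of their change in bond order on average. The blind forecast that the transition state would be early holds: the saddle point is early.

I follow the motion through the saddle point. The path runs in one stage. Along the path C2-C6 changes before C8-C7. C2-C6 makes up 92% of the stretching of the two forming bonds in the imaginary mode. C8-C7 makes up 8% of the stretching of the two forming bonds in the imaginary mode.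

Where does the charge go? Partner A has given up 0.25 e of charge at the transition state. Partner B has taken up 0.25 e of charge at the transition state.

Energies come last. Unless something else is named, an energy here is an electronic energy at ωB97M-V/def2-TZVP on geometries from B3LYP-D3(BJ)/def2-SVP in the gas phase and a barrier is counted from the separated molecules. Reaching the saddle-point geometry has a price for each molecule. Partner A pays an electronic distortion energy of partner A of 11.2 kcal/mol at B3LYP-D3(BJ)/def2-SVP in the gas phase. Partner B pays an electronic distortion energy of partner B of 5.9 kcal/mol at B3LYP-D3(BJ)/def2-SVP in the gas phase. Against those prices stands an electronic interaction energy of -18.2 kcal/mol between the two distorted partners at the transition state at B3LYP-D3(BJ)/def2-SVP in the gas phase. The whole step comes out with a reaction energy that comes to -99.7 kcal/mol between the separate, relaxed molecules of the two sides, in electronic energy at ωB97M-V/def2-TZVP//B3LYP-D3(BJ)/def2-SVP in the gas phase. The question I still owe is the height of the pass. The calculation has a barrier that comes to 2.2 kcal/mol above the separated molecules, in electronic energy at ωB97M-V/def2-TZVP//B3LYP-D3(BJ)/def2-SVP in the gas phase. The blind forecast of 7.0 kcal/mol for the barrier in electronic energy above the separated molecules at ωB97M-V/def2-TZVP//B3LYP-D3(BJ)/def2-SVP in the gas phase proved 4.8 kcal/mol too high.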